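The question: which bonds change in `[O:3]=[CH:4][NH:2][CH3:9]>>[H]/[N:2]=[CH:4]/[O:3][CH3:9]`, what kind of path does the step take, and how high is its barrier?

On N2 sit a methyl group, whose carbon is C9, and one hydrogen. Next to N2 stands C4, which carries one hydrogen and a double bond to O3. O3 carries no group in the reactant. The atoms N2, C4 and O3 thus form a chain of three, with the methyl group on one terminal atom. In the drawn product the methyl group sits on O3, the other terminal atom of the same chain, and the hydrogens on N2 and C4 stay where they were. Four bonds must therefore change: C9-N2 breaks, C9-O3 forms, N2-C4 rises to a double bond and C4-O3 drops to a single bond.

From these structures the forecaster reasoned that the methyl group would have no stable state once it had left nitrogen. It reasoned that the group would have nowhere to go but oxygen. The path would then run in one stage through a single transition state. The forecaster pictured the methyl carbon bridging nitrogen and oxygen in a narrow ring. It argued that a migrating methyl in such a shift could not use its backside lobe. The carbon would have to bind both atoms through the same face of a nearly planar methyl. The forecaster judged that geometry very unfavourable. It thought this far worse than the corresponding hydrogen shift, which it judged already costly. A very high barrier would be expected, in the range of forbidden alkyl shifts. The forecaster thought the narrow ring would keep both partial bonds present at once. Breaking and forming should therefore run essentially in step. The transition state should sit close to the middle of the path.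

Now to the path itself. Unless something else is named, an energy here is an electronic energy at B3LYP-D3(BJ)/def2-SVP in the gas phase, and a barrier is counted from the minimum at the reactant end of the path. By bond order is meant the Wiberg bond order in the IAO basis, by charge the IAO charge.

Where does the transition state lie? The transition state lies at 50% of the stretch of the path in which the bonds change. The optimised structure there has N2, C4, O3 and C9 in a ring of four atoms. Look at the methyl carbon C9 between N2 and O3: 50% into the stretch of the path in which the bonds change, the electronic energy at B3LYP-D3(BJ)/def2-SVP in the gas phase stands at 74.7 kcal/mol above the minimum at the reactant end of the path; C9-O3 is 2.08 Å long (bond order 0.41), C9-N2 is 2.16 Å long (0.43).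

How high is this saddle point? The calculation gives a barrier in electronic energy above the minimum at the reactant end of the path at B3LYP-D3(BJ)/def2-SVP in the gas phase that comes to 74.7 kcal/mol. Beside it stands a barrier in electronic energy above the minimum at the reactant end of the path at ωB97M-V/def2-TZVP//B3LYP-D3(BJ)/def2-SVP in the gas phase that comes to 74.6 kcal/mol. On the height of the barrier, the blind forecast of 68.0 kcal/mol for the barrier in electronic energy above the minimum at the reactant end of the path at B3LYP-D3(BJ)/def2-SVP in the gas phase was 6.7 kcal/mol too low. As for the place of the saddle point along the path, the blind forecast that the transition state would be central holds: judged by how far the bond changes have come, the transition state is central.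

And what kind of path leads over it? The forecast that the path would run in one stage holds: the path runs in one stage.

Do the bonds change together or one after the other? C9-N2 reaches half of its change at 45% of the stretch of the path in which the bonds change, and C9-O3 reaches half of its change at 54% of that stretch. The blind forecast that the two bonds would change together along the path has the numbers leaning against it: they put the breaking of C9-N2 ahead, though not by enough on every measure for a firm call.

What stands on the other side of the saddle point? The same pair of bonds comes up again at a second point of the path, and the energy with it. 98% into the stretch of the path in which the bonds change, the electronic energy at B3LYP-D3(BJ)/def2-SVP in the gas phase stands at 35.6 kcal/mol above the minimum at the reactant end of the path; C9-O3 is 1.64 Å long (bond order 0.86), C9-N2 is 2.41 Å long (0.04). The point at 98% of that stretch is not the path's end: its energy stands 16.7 kcal/mol above the minimum at the product end of the path. For the whole step the calculation arrives at an 18.9 kcal/mol reaction energy in electronic energy between the minima at the two ends of the path at B3LYP-D3(BJ)/def2-SVP in the gas phase.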